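Notes on this one, straight from the drawing: `C[c:6]1[cH:1]o[c:7](N)[c:9]1C>>C[C:6]1=[C:9](C)[C:7]2(N)O[CH:1]21`, where C7 carries an amino group, C9 and C6 carry one methyl group each, and C1 carries a single hydrogen. In this step a carbon-carbon bond forms, an aromatic carbon-carbon bond becomes a double bond, two aromatic carbon-carbon bonds become single bonds and two aromatic carbon-oxygen bonds become single bonds; the steps of its class, steps that start from one molecule, taken from a public data set and computed anew, all share this pattern of bonds between the same elements. Of a structure only the changing bonds, and which of them have an atom in common, decide on membership; 10 non-hydrogen atoms is the largest member's size.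

The reactant `C[c:6]1[cH:1]o[c:7](N)[c:9]1C` is a furan, a five-membered aromatic ring of four carbons and one oxygen. The oxygen is bonded to C1 and to C7, so the amino group sits on a ring carbon next to the oxygen, and the hydrogen-bearing C1 is the other carbon next to it. In the reactant, C1 and C7 are linked only through that oxygen and through the chain of C6 and C9. The one bond that forms is C7-C1, directly between the two carbons that hold the oxygen. Then the ring bonds: C7-C9 drops to a single bond, C6-C1 drops to a single bond and C9-C6 rises to a double bond. The product `C[C:6]1=[C:9](C)[C:7]2(N)O[CH:1]12` is an isomer of the reactant with two rings that share C7-C1: a four-membered ring of C1, C6, C9 and C7, and a three-membered ring of C1, C7 and the oxygen. C7 now bears the amino group, the oxygen, C1 and C9; C1 bears its hydrogen, the oxygen, C6 and C7; C6 and C9 each bear a methyl group on the double bond.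

The two barriers are taken from the minimum at the reactant end of the path; one level serves throughout, B3LYP-D3(BJ)/def2-SVP, for geometries and harmonic frequencies too; free energies are for an ideal gas at 1 atm, 298.15 K; in this class one molecule passes through the saddle point. To reach a free energy of activation the electronic barrier is corrected for zero-point energy, for thermal enthalpy and, through minus the temperature times its change, for entropy. This step's barrier goes from 87.6 kcal/mol in electronic energy to 85.4 kcal/mol in free energy: by -2.2 kcal/mol. 57 steps of the class are counted: their median correction is -2.7 kcal/mol, and four of five run from -3.5 kcal/mol to -1.8 kcal/mol; this step's correction lies inside that range. With only the electronic barrier of a further step in hand: take off 2.7 kcal/mol, keep 0.9 kcal/mol as margin; at least four of five counted steps lay inside. On this step the rule predicts 84.9 kcal/mol, the calculation finds 85.4 kcal/mol, 0.5 kcal/mol away, inside the margin.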